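Bonds to make and break in `Cl[C:6]([CH:3]=[C:7]=[O:8])=[O:9].C[C:10](c1ccccc1F)=[O:1]>>C[C@@:10]1(c2ccccc2F)[O:9][C:6](Cl)=[CH:3][C:7](=[O:8])[O:1]1`, going by the labels: O9-C10 and C7-O1 are the two new bonds, and neither exists on the left. Nothing breaks outright. The rest are changes of order: O9-C6 drops to a single bond, C3-C7 drops to a single bond, C10-O1 drops to a single bond, and C6-C3 rises to a double bond.

Now the two molecules, for my later self. `[O:8]=[C:7]=[CH:3][C:6](=[O:9])Cl` is an acid chloride and a ketene in one small molecule: C6 carries the chlorine and the double bond to O9, C3 carries the one hydrogen, and C7 is the ketene carbon, doubly bonded to both C3 and O8. `C[C:10](=[O:1])c1ccccc1F` is a ketone: C10 is its carbonyl carbon, double to O1, with a methyl group and a fluorophenyl ring on it, the fluorine sitting on the ring carbon next to the one bonded to C10.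

Walk along the chain: O9, C6, C3 and C7 are four atoms in a row, and C10 and O1 are two more. Joining O9 to C10 at one end and C7 to O1 at the other closes the six-membered ring drawn in `C[C@:10]1(c2ccccc2F)[O:1][C:7](=[O:8])[CH:3]=[C:6](Cl)[O:9]1`. Going round it: C10, O9, C6, C3, C7, O1. In the product C10 carries methyl, fluorophenyl, O1 and O9, and it is drawn as a stereocentre. C6 keeps its chlorine, now with a double bond to C3 and a single bond to O9. C7 has single bonds to C3 and O1. C7-O8 is drawn double on both sides, so it gets no word of change from me. Bookkeeping from the drawings: three double bonds are given up, and one new double bond and two new single bonds appear, all in one closed loop around those six atoms. The methyl group, the fluorophenyl ring, the chlorine and the hydrogen on C3 keep their bonds.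

Energies are electronic, at B3LYP-D3(BJ)/def2-SVP; the barrier is counted from the complex of the two partners; each number in a solvent rests on single points at the gas-phase geometries and is set against the gas phase; 0.5 kcal/mol or less counts as about the same.

For this step the calculation gives a barrier of 7.9 kcal/mol in the gas phase.

For acetonitrile, the conductor-like model raises the barrier by 0.3 kcal/mol; SMD lowers it by 0.1 kcal/mol: both count as about the same as in the gas phase.

For toluene, the conductor-like model raises the barrier by 0.1 kcal/mol; SMD lowers it by 0.3 kcal/mol: both count as about the same as in the gas phase.

Between the two solvents in the conductor-like model the barrier differs by 0.2 kcal/mol, which counts as about the same.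

Charges are IAO charges.

The labelled atoms are O1 and C10 of the ketone carbonyl and O9, C6, C3, C7 and O8 of the ketene chain; at them O9-C10 and C7-O1 form, C6-C3 rises to a double bond, O9-C6, C3-C7 and C10-O1 each drop to a single bond, and C7-O8 is drawn double on both sides.

Signs aside, the labelled atoms bear 0.11 e more charge at the transition state than at the reactant end of the path.

Of every 100 steps computed alike whose labelled atoms bear over 0.10 e more charge, signs aside, at the transition state, acetonitrile in the conductor-like model lowers the barrier in 62, leaves it about the same in 21 and raises it in 17: this step is one of the 21 with about the same barrier; in SMD acetonitrile leaves this step's barrier about the same.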